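Take the bonds you have to make in `C[c:6]1[n:5][n:1][cH:8][n:4][n:2]1.CC(=O)N[C:10](C)=[CH2:11]>>CC(=O)N[C@@:10]1(C)[C@:6]2(C)[N:5]=[N:1][C@@H:8]([N:4]=[N:2]2)[CH2:11]1`: C6-C10 and C8-C11, two new carbon-carbon bonds, and none has to be broken outright. As drawn, from left to right, this step is a Diels-Alder reaction of an azine with an alkene. What else changes in the drawing? C10-C11 drops to a single bond. In the six-membered ring of `C[c:6]1[n:5][n:1][cH:8][n:4][n:2]1`, C6-N2, C6-N5, N4-C8 and N1-C8 drop to single bonds, while N2-N4 and N5-N1 rise to double bonds. C6 keeps its methyl group, C10 keeps its methyl group and the amide nitrogen, and C11 is the methylene end that bonds to C8. Now look at `CC(=O)N[C@:10]1(C)[CH2:11][C@H:8]2[N:1]=[N:5][C@:6]1(C)[N:2]=[N:4]2`: three bridges link C6 and C8, two of them made of two nitrogens and one made of two carbons.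

So what is open? How high is the barrier? How much energy does the step release? And how far do those numbers differ from one level to another?

The saddle point and the minima on both sides were optimised at B3LYP-D3(BJ)/def2-SVP. Every other level you meet today is a single point on those geometries. The level here is B3LYP-D3(BJ)/def2-SVP in the gas phase and the kind of energy electronic energy, save where another is named; a barrier is measured from the separated molecules. How high, then? The calculation puts the step at a barrier of 8.0 kcal/mol at B3LYP-D3(BJ)/def2-SVP in the gas phase, in electronic energy, above the separated molecules. And the step as a whole? It comes with a -17.8 kcal/mol reaction energy at B3LYP-D3(BJ)/def2-SVP in the gas phase, in electronic energy, between the separate, relaxed molecules of the two sides.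

Now change the level, and begin with M06-2X/6-31G(d). What do you get for the barrier? You get a barrier of 9.9 kcal/mol at M06-2X/6-31G(d)//B3LYP-D3(BJ)/def2-SVP in the gas phase, in electronic energy, above the separated molecules. Going from B3LYP-D3(BJ)/def2-SVP to M06-2X/6-31G(d)//B3LYP-D3(BJ)/def2-SVP, in electronic energy in the gas phase, raises the barrier, counted from the separated molecules, by 1.9 kcal/mol. For the whole step you have a -25.0 kcal/mol reaction energy at M06-2X/6-31G(d)//B3LYP-D3(BJ)/def2-SVP in the gas phase, in electronic energy, between the separate, relaxed molecules of the two sides.

Next, swap the basis set and keep the name of the functional: M06-2X/def2-TZVP. The computed value is a barrier of 14.4 kcal/mol at M06-2X/def2-TZVP//B3LYP-D3(BJ)/def2-SVP in the gas phase, in electronic energy, above the separated molecules. Going from B3LYP-D3(BJ)/def2-SVP to M06-2X/def2-TZVP//B3LYP-D3(BJ)/def2-SVP, in electronic energy in the gas phase, raises the barrier, counted from the separated molecules, by 6.4 kcal/mol. The reaction energy you write down beside it is a -19.4 kcal/mol reaction energy at M06-2X/def2-TZVP//B3LYP-D3(BJ)/def2-SVP in the gas phase, in electronic energy, between the separate, relaxed molecules of the two sides.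

Which levels remain? Two other functionals, each with the basis set you have just used. Take ωB97X-D/def2-TZVP. Here you find a barrier of 15.0 kcal/mol at ωB97X-D/def2-TZVP//B3LYP-D3(BJ)/def2-SVP in the gas phase, in electronic energy, above the separated molecules. Going from B3LYP-D3(BJ)/def2-SVP to ωB97X-D/def2-TZVP//B3LYP-D3(BJ)/def2-SVP, in electronic energy in the gas phase, raises the barrier, counted from the separated molecules, by 7.0 kcal/mol. The whole step stands at a -18.8 kcal/mol reaction energy at ωB97X-D/def2-TZVP//B3LYP-D3(BJ)/def2-SVP in the gas phase, in electronic energy, between the separate, relaxed molecules of the two sides.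

Finally, PBE0-D3(BJ)/def2-TZVP. Your entry for the whole step is a -22.9 kcal/mol reaction energy at PBE0-D3(BJ)/def2-TZVP//B3LYP-D3(BJ)/def2-SVP in the gas phase, in electronic energy, between the separate, relaxed molecules of the two sides. For the saddle point you note a barrier of 8.9 kcal/mol at PBE0-D3(BJ)/def2-TZVP//B3LYP-D3(BJ)/def2-SVP in the gas phase, in electronic energy, above the separated molecules. Going from B3LYP-D3(BJ)/def2-SVP to PBE0-D3(BJ)/def2-TZVP//B3LYP-D3(BJ)/def2-SVP, in electronic energy in the gas phase, moves the barrier, counted from the separated molecules, by 0.9 kcal/mol, which counts as about the same.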